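Trust only what can be checked, and start at the reactant end of the path, where the atoms stand as drawn on the left of this reaction: `C[C:1](/[CH:9]=[CH:6]/CC#N)=[N+:2]=[N-:8]>>C[C:1]1=[CH:9][C@@H:6](CC#N)[N:8]=[N:2]1`. The step drawn here, read from left to right, is a 1,5-electrocyclisation of a vinyldiazo compound to a 3H-pyrazole.

Read the left side atom by atom. C1 carries a methyl group, is singly bonded to C9 and is double-bonded to N2. N2 bears the formal plus charge of the diazo unit and N8 its formal minus charge. C9 is double-bonded to C6, and C6 carries the cyanomethyl group. Each of C9 and C6 has one hydrogen. Follow the chain from N8 through N2, C1 and C9 to C6: its two ends are N8 and C6, and on the right these two atoms are joined. The drawn product holds a ring of five atoms. C6-N8 is the one new bond in the drawing, and the drawing shows none breaking. The rest of the drawing has to be checked bond by bond. C9-C1 rises to a double bond. C6-C9 drops to a single bond. C1-N2 drops to a single bond. N2-N8 is drawn as a double bond on both sides, and that is all the drawing says on it. C6 is a stereocentre on the right.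

Two conventions come with every number from here on. The bond orders are of Wiberg's kind, in the IAO basis. Also, unless something else is named, barriers are counted from the minimum at the reactant end of the path and given in electronic energy, in the gas phase, at B3LYP-D3(BJ)/def2-SVP.

How far apart do C6 and N8 stand near the start of the stretch, and at what energy? The point at 3% of the stretch of the path in which the bonds change has an electronic energy at B3LYP-D3(BJ)/def2-SVP in the gas phase of 16.6 kcal/mol above the minimum at the reactant end of the path, with 2.61 Å for C6-N8 (bond order 0.14).

Where does the transition state lie? The transition state is reached at 37% of the stretch of the path in which the bonds change. The climb to it comes out as a 23.8 kcal/mol barrier at B3LYP-D3(BJ)/def2-SVP in the gas phase, in electronic energy, above the minimum at the reactant end of the path. Beside it stands a 24.0 kcal/mol barrier at ωB97M-V/def2-TZVP//B3LYP-D3(BJ)/def2-SVP in the gas phase, in electronic energy, above the minimum at the reactant end of the path.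

How much of its change has C6-N8 made at that saddle point? At the transition state the forming bond stands at 36% of its change in bond order; under 40% counts as early and over 60% as late, so it is early; the per cent of the stretch measures something else, the place on the way.

And where does C6-N8 pass the middle of its change? C6-N8 reaches half of its change at 46% of the stretch of the path in which the bonds change.

How close do C6 and N8 come at the far side of the stretch, and at what energy? The point at 97% of the stretch of the path in which the bonds change has an electronic energy at B3LYP-D3(BJ)/def2-SVP in the gas phase of 3.4 kcal/mol above the minimum at the reactant end of the path, with 1.59 Å for C6-N8 (bond order 0.93).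

The path goes on beyond the point at 97% of that stretch: the energy there is still 12.4 kcal/mol above the minimum at the product end of the path. The step as a whole has a -9.0 kcal/mol reaction energy at B3LYP-D3(BJ)/def2-SVP in the gas phase, in electronic energy, between the minima at the two ends of the path. This step's reaction energy is better taken from ωB97M-V/def2-TZVP, which on the same geometries gives -17.2 kcal/mol.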